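What can be said before any energy is asked for? The reactant `CN1[CH2:1][CH:9]=[C:7](C(F)(F)F)[CH2:3]1` is a five-membered ring with a methyl group on its nitrogen. That nitrogen is bonded to C1 and to C3, and each of these carbons carries a hydrogen that leaves: H1 on C1 and H3 on C3. The trifluoromethyl group sits on C7, which is bonded to C3 and double-bonded to C9. What has to change? H1-C1 and C3-H3 break, and H1-H3 forms. C1-C9 and C7-C3 rise to double bonds and C9-C7 drops to a single bond. The products are the aromatic ring `Cn1ccc(C(F)(F)F)c1` and `[H][H]`.

Two questions follow from this: how high is the climb, and where does the path end? The forecaster reasoned that the new aromatic ring would pay for trading two carbon-hydrogen bonds for one hydrogen-hydrogen bond. It concluded that the aromatic gain would exceed that cost and that the reaction would be mildly downhill. It thought that the lone pair on the nitrogen would weaken both carbon-hydrogen bonds and help a little. It judged the trifluoromethyl group to be a spectator with a slight effect on the numbers. It reasoned that the barrier would come from two strong bonds stretching at once while the hydrogens were still too far apart to bond.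

A figure means nothing until its terms are fixed. For the figures that come, unless something else is named, an energy here is an electronic energy at ωB97M-V/def2-TZVP on geometries from B3LYP-D3(BJ)/def2-SVP in the gas phase, and a barrier is counted from the reactant at its lowest located minimum. For the loss of dihydrogen from this ring, the calculation finds a 48.2 kcal/mol barrier in electronic energy above the reactant at its lowest located minimum at ωB97M-V/def2-TZVP//B3LYP-D3(BJ)/def2-SVP in the gas phase. The blind forecast of 45.0 kcal/mol for the barrier in electronic energy above the reactant at its lowest located minimum at ωB97M-V/def2-TZVP//B3LYP-D3(BJ)/def2-SVP in the gas phase lies 3.2 kcal/mol under the calculated value.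

Does the end of the path stand above or below its start? The step has a reaction energy of 4.6 kcal/mol in electronic energy between the separate, relaxed molecules of the two sides at ωB97M-V/def2-TZVP//B3LYP-D3(BJ)/def2-SVP in the gas phase. As for that end point, the blind forecast of -6.0 kcal/mol for the reaction energy in electronic energy between the separate, relaxed molecules of the two sides at ωB97M-V/def2-TZVP//B3LYP-D3(BJ)/def2-SVP in the gas phase lies 10.6 kcal/mol under the calculated value.

A careful reader should now ask how much of the barrier belongs to one choice of method. The geometries can stay as they are while the level changes. The barrier in electronic energy above the reactant at its lowest located minimum in the gas phase, always with the saddle point and the minima on both sides as optimised at B3LYP-D3(BJ)/def2-SVP, comes to 45.8 kcal/mol at B3LYP-D3(BJ)/def2-SVP, 50.4 kcal/mol at B3LYP/6-31G(d), 46.8 kcal/mol at B3LYP-D3(BJ)/def2-TZVP, 45.2 kcal/mol at PBE0-D3(BJ)/def2-TZVP and 48.2 kcal/mol at ωB97M-V/def2-TZVP. Each of these values can be set against the level of the geometry itself. In the first comparison, going from B3LYP-D3(BJ)/def2-SVP to B3LYP/6-31G(d)//B3LYP-D3(BJ)/def2-SVP, in electronic energy in the gas phase, raises the barrier, counted from the reactant at its lowest located minimum, by 4.5 kcal/mol. In the second, going from B3LYP-D3(BJ)/def2-SVP to B3LYP-D3(BJ)/def2-TZVP//B3LYP-D3(BJ)/def2-SVP, in electronic energy in the gas phase, moves the barrier, counted from the reactant at its lowest located minimum, by 0.9 kcal/mol, which counts as about the same. In the third, going from B3LYP-D3(BJ)/def2-SVP to PBE0-D3(BJ)/def2-TZVP//B3LYP-D3(BJ)/def2-SVP, in electronic energy in the gas phase, moves the barrier, counted from the reactant at its lowest located minimum, by 0.7 kcal/mol, which counts as about the same.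

What remains is the surrounding medium, and what a continuum does to the climb. Going from the gas phase to a conductor-like polarizable continuum model of acetonitrile at B3LYP-D3(BJ)/def2-SVP, in electronic energy, lowers the barrier, counted from the reactant at its lowest located minimum, by 1.2 kcal/mol. For the second model of that solvent, going from the gas phase to the SMD (solvation model based on density) continuum model of acetonitrile at B3LYP-D3(BJ)/def2-SVP, in electronic energy, moves the barrier, counted from the reactant at its lowest located minimum, by 1.0 kcal/mol, which counts as about the same. Turning to the other solvent, going from the gas phase to a conductor-like polarizable continuum model of toluene at B3LYP-D3(BJ)/def2-SVP, in electronic energy, moves the barrier, counted from the reactant at its lowest located minimum, by 0.7 kcal/mol, which counts as about the same. Its second model closes the comparison: going from the gas phase to the SMD (solvation model based on density) continuum model of toluene at B3LYP-D3(BJ)/def2-SVP, in electronic energy, moves the barrier, counted from the reactant at its lowest located minimum, by 0.3 kcal/mol, which counts as about the same.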